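Question: for the fragmentation `C[C:4](=O)[CH2:2][C:5](=O)[O:3]O>>O=[C:5]=[CH2:2].C[C:4](=O)[O:3]O`, what would be forecast from the structures alone for the barrier, for the C4-O3 and C5-O3 distances at the saddle point and for the look of the transition state, and what does the calculation give for each?

The forecaster could see the drawn structures, the list of bonds that change, and the method and medium that were to be used. It could see no energy, no length and no bond order of the calculation. The structures themselves are quickly read. The reactant `C[C:4](=O)[CH2:2][C:5](=O)[O:3]O` carries a methyl ketone at C4 and a peroxy acid group at C5, with the methylene carbon C2 between them. The products are `O=[C:5]=[CH2:2]` and `C[C:4](=O)[O:3]O`. Between the two sides C4-O3 forms, while C2-C4 breaks and C5-O3 breaks. The reacting atoms C4, C2, C5 and O3 make a ring of four atoms at the transition state.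

For the barrier, the forecaster reasoned that a ring of four reacting atoms offers poor orbital overlap. It thought that C4 could accept a lone pair of O3, and that C5 could take on acylium-like character supported by its own carbonyl oxygen. These two helps were expected to ease the climb only somewhat.

For the geometry, the forecaster pictured the peroxy group as substantially detached from C5 while its bond to C4 would be only partly made. C4 was expected to look tetrahedral-like, with C2-C4 stretched.

For the look of the transition state, the forecaster argued that the strongly elongated breaking bond should place it near the products, and it guessed late.

The RGD1 data set gives the saddle point and the energies: electronic energies at B3LYP-D3/TZVP in the gas phase, each side as the set optimised it, each molecule on its own. Ours, on the set's geometries, are the bond orders (Wiberg, IAO basis) and the IAO charges, at B3LYP-D3(BJ)/def2-SVP. The set assigned the saddle point to this reaction with a trained classifier, and it reports no path followed from it at a DFT level.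

Geometry comes first. For the new bond, the optimised saddle point shows a C4-O3 distance of 1.67 Å at the transition state. On this distance, the forecast of 1.75 Å for C4-O3 was 0.08 Å too long, which counts as a hit. The bond from O3 to its old partner is next, and here the structure has a C5-O3 distance of 2.08 Å. The forecast of 2.00 Å for C5-O3 was 0.08 Å too short, which counts as a hit. The third changing bond of the ring shows a C2-C4 distance of 1.81 Å.

The bond orders say what these lengths amount to. At the saddle point the analysis finds a C4-O3 bond order of 0.59 and a C5-O3 bond order of 0.25. Among the two breaking bonds, the bond order of C2-C4 at the transition state, 0.59, is larger than that of C5-O3, 0.25. The ring's fourth side, C2-C5, has a C2-C5 bond order of 1.26 at the transition state.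

Now the energies. The calculation gives a reaction energy of 20.9 kcal/mol. For the back reaction it has a reverse barrier of 36.4 kcal/mol above the separate products. In the forward direction the saddle point stands at a barrier above the reactant that comes to 57.3 kcal/mol. Set against that value, the blind forecast of 60.0 kcal/mol for the barrier was 2.7 kcal/mol too high.

What remains is how far each bond has come. As shares of the change: C5-O3 has made 77% of its change in bond order at the transition state, C4-O3 has made 57% of its change in bond order, and C2-C4 has made 39% of its change in bond order. On average the three forming and breaking bonds stand at 58% of their change in bond order. As to the position of the transition state, the blind forecast that the transition state would be late does not hold: this is a central transition state.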